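For the step `c1coc([Se:5]c2ncco2)n1.CC(C)[C:1](=[O:4])[O:6][OH:2]>>c1coc([Se:5](c2ncco2)=[O:2])n1.CC(C)[C:1]([OH:4])=[O:6]`, how high is the barrier at each of four levels of theory, and how far do those levels differ from one another?

Se5-O2 and H2-O4 have to form, and O2-H2 and O2-O6 have to break. C1-O4 drops to a single bond and O6-C1 rises to a double bond. The step drawn here, read from left to right, is an oxidation of a selenide to the selenoxide by a peracid. On the left, Se5 is bonded to two identical five-membered rings, each holding one oxygen and one nitrogen, and C1 carries an isopropyl group. O2 is the outer oxygen of the peroxy unit: in the reactant it carries H2 and is bonded to O6, and in the product it stands on Se5 alone. H2 ends on O4, and C1 then carries the carboxylic acid group of the product.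

The saddle point and the minima on both sides were optimised at B3LYP-D3(BJ)/def2-SVP in the gas phase, and each other level is a single point on those structures. Three questions stay open. What does going to each other level do to the barrier? How high is the barrier at each level? What reaction energy does each level give? What follows is electronic energy at B3LYP-D3(BJ)/def2-SVP in the gas phase, with each barrier counted from the separated molecules, wherever nothing else is named.

Taking the levels one at a time, going from B3LYP-D3(BJ)/def2-SVP to B3LYP/def2-SVP//B3LYP-D3(BJ)/def2-SVP, in electronic energy in the gas phase, raises the barrier, counted from the separated molecules, by 3.8 kcal/mol. The next functional comes with another basis set: going from B3LYP-D3(BJ)/def2-SVP to M06-2X/def2-TZVP//B3LYP-D3(BJ)/def2-SVP, in electronic energy in the gas phase, raises the barrier, counted from the separated molecules, by 14.9 kcal/mol. The third level uses the same basis set as the second, and going from B3LYP-D3(BJ)/def2-SVP to ωB97M-V/def2-TZVP//B3LYP-D3(BJ)/def2-SVP, in electronic energy in the gas phase, raises the barrier, counted from the separated molecules, by 11.8 kcal/mol.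

For the barriers themselves, keeping the structures of the saddle point and of the minima on both sides as B3LYP-D3(BJ)/def2-SVP gave them, the barrier in electronic energy above the separated molecules in the gas phase is 11.9 kcal/mol at B3LYP-D3(BJ)/def2-SVP, 15.7 kcal/mol at B3LYP/def2-SVP, 26.8 kcal/mol at M06-2X/def2-TZVP and 23.7 kcal/mol at ωB97M-V/def2-TZVP.

Now the two sides of the step as separate molecules. The calculation arrives at a reaction energy of -13.4 kcal/mol in electronic energy between the separate, relaxed molecules of the two sides at B3LYP-D3(BJ)/def2-SVP in the gas phase. Beside it stands a reaction energy of -12.7 kcal/mol in electronic energy between the separate, relaxed molecules of the two sides at B3LYP/def2-SVP//B3LYP-D3(BJ)/def2-SVP in the gas phase. The remaining two are a reaction energy of -19.2 kcal/mol in electronic energy between the separate, relaxed molecules of the two sides at M06-2X/def2-TZVP//B3LYP-D3(BJ)/def2-SVP in the gas phase and a reaction energy of -18.8 kcal/mol in electronic energy between the separate, relaxed molecules of the two sides at ωB97M-V/def2-TZVP//B3LYP-D3(BJ)/def2-SVP in the gas phase.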